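What does it cost to make the one new bond in `c1(c(ccc([N+](=O)[O-])[c:3]1)-c1nc(c(-c2ccc(cc2)C(=O)c2ccc(F)cc2)[nH]1)-c1ccccc1)OC[CH:9]=[CH2:6]>>c1(ccc(F)cc1)C(=O)c1ccc(-c2[nH]c(nc2-c2ccccc2)-c2ccc([c:3]3[CH2:6][CH:9]COc32)[N+](=O)[O-])cc1`? In kind, the step is a six-membered ring closure by an aryl radical on an allyl group. The radical centre is C3, a ring carbon that carries no hydrogen as drawn. The nitro group sits on one ring neighbour of C3, and the oxygen of the allyl group sits on the other. From that oxygen the chain runs through a methylene carbon to C9 and ends in the terminal methylene carbon C6. The imidazole ring, with its phenyl and fluorobenzoyl-bearing aryl substituents, stands on the ring carbon next to the oxygen-bearing one, and none of its bonds is among those drawn as changing. One bond forms, C6-C3, and none breaks. C6-C9 becomes a single bond, and C9 is the radical carbon of the product. How far apart are C6 and C3 in the transition structure, and what has become of the double bond there? The transition state has C6-C3 measuring 2.35 Å in the transition structure. In the product the new bond shows C6-C3 of length 1.51 Å at the path's product end. For the double bond, the three structures give a C6-C9 separation of 1.32 Å at the start of the path, C6-C9 at 1.34 Å at the saddle and C6-C9 at 1.48 Å at the path's product end. How large is the barrier, and where does the step finish? Here the measure is gas-phase electronic energy, from the minimum on the reactant side. The source of both energies and geometries is OrbMol v2, which is a neural network potential. This step has a 5.2 kcal/mol barrier. It comes with a -38.1 kcal/mol reaction energy, between the minima at either end. One initial conformer stands behind the barrier. The potential was fitted to ωB97M-V in def2-TZVPD.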